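`COC(=O)[C:8]#[N+:3][N-:5]C.OC[C:6]#[CH:7]`

Let me start with the drawing. N5 carries a methyl group and the formal minus charge. N3 stands next to it with the formal plus charge. C8, on the other side of N3, carries the methyl ester group. In the alkyne, C6 carries the hydroxymethyl group and C7, the terminal carbon, carries one hydrogen.

The step as drawn is `COC(=O)[C:8]#[N+:3][N-:5]C.OC[C:6]#[CH:7]>>COC(=O)[c:8]1[n:3][n:5](C)[cH:7][c:6]1CO`.

The step drawn here, read from left to right, is a 1,3-dipolar cycloaddition of a nitrile imine to an alkyne.

I read two new bonds off the drawing: C8-C6 forms and N5-C7 forms. In the product, C8, N3, N5, C7 and C6 make a ring of five atoms, with the ester group on C8, the hydroxymethyl group on C6 and the methyl group on N5.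

At the saddle point, the reacting atoms form a ring of five atoms. The saddle point and the minima on both sides were optimised at B3LYP-D3(BJ)/def2-SVP. Every other level here is a single point on those geometries.

That leaves two open questions. How high is the barrier at the level of the geometries? And what happens to that number at the other two levels?

I fix my terms now: energies are given in electronic energy at B3LYP-D3(BJ)/def2-SVP in the gas phase and a barrier is counted from the complex of the two partners, unless something else is named.

I take the shifts now. I start with the dispersion term. At B3LYP-D3(BJ)/def2-SVP, in electronic energy, the D3(BJ) dispersion term lowers the barrier, counted from the complex of the two partners, by 2.8 kcal/mol.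

Then I turn to the remaining level. With B3LYP-D3(BJ)/def2-SVP as the reference, ωB97X-D/def2-TZVP//B3LYP-D3(BJ)/def2-SVP gives a barrier, counted from the complex of the two partners, that is 3.5 kcal/mol higher, in electronic energy in the gas phase.

Now I want the barriers themselves. Keeping the structures of the saddle point and of the minima on both sides as B3LYP-D3(BJ)/def2-SVP gave them, the barrier in electronic energy above the complex of the two partners in the gas phase is 10.4 kcal/mol at B3LYP-D3(BJ)/def2-SVP, 13.2 kcal/mol at B3LYP/def2-SVP and 13.9 kcal/mol at ωB97X-D/def2-TZVP.

One thing remains, the energy between the two ends of the path. I keep the same sequence of levels. The calculation assigns the step a reaction energy that comes to -108.9 kcal/mol between the minima at the two ends of the path, in electronic energy at B3LYP-D3(BJ)/def2-SVP in the gas phase.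

Next stands a reaction energy that comes to -105.6 kcal/mol between the minima at the two ends of the path, in electronic energy at B3LYP/def2-SVP//B3LYP-D3(BJ)/def2-SVP in the gas phase.

Then comes a reaction energy that comes to -111.6 kcal/mol between the minima at the two ends of the path, in electronic energy at ωB97X-D/def2-TZVP//B3LYP-D3(BJ)/def2-SVP in the gas phase.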